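Student: Can you walk me along this step, from the reactant end to the product end?

Tutor: Gladly. We start at the reactant end of the path, with `C/[C:3](=[CH:2]/[CH-:4][N+:8](c1cccc(C#N)c1)=[CH2:10])[CH3:6]`. Read it slowly, atom by atom. N8 carries the formal positive charge and is double-bonded to C10, a methylene end. C4, next to N8, carries the formal negative charge. C4 is joined to C2, and C2 is double-bonded to C3. C3 bears two methyl groups; one of them is C6, which holds the hydrogen named H6. N8 also bears a benzene ring with a cyano group on it.

Now set the other side beside it: `C[C:3](/[CH:2]=[CH:4]\[N:8](c1cccc(C#N)c1)[CH3:10])=[CH2:6]`. Here the former H6 stands on C10, which has become a methyl group on N8, and C6 has become a methylene end on C3. The formal charges on N8 and C4 are gone.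

The step drawn here, read from left to right, is a [1,6] shift of hydrogen from a methyl group, cis to the dipole on the far carbon of the vinyl group, to the methylene end of a vinyl azomethine ylide, giving an N-methyl-1-aminodiene.

Compare the two drawings bond by bond. H6-C10 forms and H6-C6 breaks. Along the chain, C6-C3 rises to a double bond, C2-C4 rises to a double bond, C3-C2 drops to a single bond and N8-C10 drops to a single bond. Count the chain: C6, C3, C2, C4, N8, C10 makes six atoms, so H6 moves from one end of the chain to the other. The other methyl group on C3 and the ring on N8 are drawn alike on both sides.

A word on the numbers to come. Energies are given in electronic energy at B3LYP-D3(BJ)/def2-SVP in the gas phase and a barrier is counted from the minimum at the reactant end of the path, unless something else is named. By bond order is meant the Wiberg bond order in the IAO basis.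

Now watch H6-C6 and H6-C10: at 3% of the stretch of the path in which the bonds change, the electronic energy at B3LYP-D3(BJ)/def2-SVP in the gas phase is 1.0 kcal/mol above the minimum at the reactant end of the path, with H6-C10 at 1.94 Å (bond order 0.10), H6-C6 at 1.13 Å (0.84).

Where does the transition state lie? The transition state comes at 35% of the stretch of the path in which the bonds change.

How high does it stand? The calculation finds a 2.7 kcal/mol barrier in electronic energy above the minimum at the reactant end of the path at B3LYP-D3(BJ)/def2-SVP in the gas phase. Beside it stands a 5.5 kcal/mol barrier in electronic energy above the minimum at the reactant end of the path at ωB97M-V/def2-TZVP//B3LYP-D3(BJ)/def2-SVP in the gas phase.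

How far have H6-C10 and H6-C6 changed at that saddle point? The two forming and breaking bonds have made 30% of their change in bond order at the transition state, on average: by that measure (under 40% early, over 60% late) it is early; where it lies on the way, in per cent of the stretch, is another measure. Along the path the bonds change in one stage.

Then look again at H6-C10 and H6-C6: at 76% of the stretch of the path in which the bonds change, the electronic energy at B3LYP-D3(BJ)/def2-SVP in the gas phase is 16.2 kcal/mol below the minimum at the reactant end of the path, with H6-C10 at 1.11 Å (bond order 0.86), H6-C6 at 1.82 Å (0.08).

From the point at 76% of that stretch the energy has 11.2 kcal/mol yet to fall to the minimum at the product end of the path. The whole step has a reaction energy that comes to -27.4 kcal/mol in electronic energy between the minima at the two ends of the path at B3LYP-D3(BJ)/def2-SVP in the gas phase.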